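The question: for the step `Cl[C:2]1=[CH:6][CH:4]=[CH:9]C1.CC(=O)OC[CH:7]=[O:8]>>CC(=O)OC[C@@H:7]1[C@:2]2(Cl)C[C@@H:9]([CH:4]=[CH:6]2)[O:8]1`, how high is the barrier, and what does that number depend on?

Two new bonds have to be made: C2-C7 joins the chlorine-bearing ring carbon to the aldehyde carbon, and C9-O8 joins the ring carbon C9 to the aldehyde oxygen. Within the five-membered ring of `Cl[C:2]1=[CH:6][CH:4]=[CH:9]C1`, C2-C6 drops to a single bond, C4-C9 drops to a single bond, and C6-C4 rises to a double bond. In `CC(=O)OC[CH:7]=[O:8]`, C7-O8 drops to a single bond. The acetoxymethyl group stays on C7 and the chlorine stays on C2 in `CC(=O)OC[C@H]1O[C@@H]2C=C[C@@]1(Cl)C2`. As drawn, from left to right, this step is a hetero-Diels-Alder reaction of a diene with a heterodienophile. The reacting atoms form a ring of six atoms at the transition state, and the transition state is the exo one.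

How high does the saddle point stand? What happens to that height as the kind of energy changes from term to term? From which starting point is it counted? And where does the step end?

What follows is electronic energy at ωB97M-V/def2-TZVP on geometries from B3LYP-D3(BJ)/def2-SVP in the gas phase, with each barrier counted from the separated molecules, wherever nothing else is named. For the saddle point the calculation gives a barrier that comes to 21.1 kcal/mol above the separated molecules, in electronic energy at ωB97M-V/def2-TZVP//B3LYP-D3(BJ)/def2-SVP in the gas phase.

The kind of energy comes next. Zero-point energy is the vibrational energy that every molecule keeps even in its lowest state. With this term included, the step shows a barrier that comes to 23.4 kcal/mol above the separated molecules, in electronic energy with zero-point energy at ωB97M-V/def2-TZVP//B3LYP-D3(BJ)/def2-SVP in the gas phase. The next kind is enthalpy, with a barrier that comes to 22.5 kcal/mol above the separated molecules, in enthalpy at ωB97M-V/def2-TZVP//B3LYP-D3(BJ)/def2-SVP in the gas phase. Turning to free energy, the calculation arrives at a barrier that comes to 37.1 kcal/mol above the separated molecules, in free energy (harmonic, 1 atm) at ωB97M-V/def2-TZVP//B3LYP-D3(BJ)/def2-SVP in the gas phase. Treating the low modes after Grimme leads to a barrier that comes to 37.8 kcal/mol above the separated molecules, in free energy (low modes after Grimme, 1 atm) at ωB97M-V/def2-TZVP//B3LYP-D3(BJ)/def2-SVP in the gas phase. The standard state is the last thing to vary, and the harmonic treatment then has a barrier that comes to 35.2 kcal/mol above the separated molecules, in free energy (harmonic, 1 M) at ωB97M-V/def2-TZVP//B3LYP-D3(BJ)/def2-SVP in the gas phase. With the low modes after Grimme, the same change of state leads to a barrier that comes to 35.9 kcal/mol above the separated molecules, in free energy (low modes after Grimme, 1 M) at ωB97M-V/def2-TZVP//B3LYP-D3(BJ)/def2-SVP in the gas phase.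

Each barrier so far is counted from the separated molecules. From the complex, the saddle point stands at a barrier that comes to 26.3 kcal/mol above the complex of the two partners, in electronic energy at ωB97M-V/def2-TZVP//B3LYP-D3(BJ)/def2-SVP in the gas phase. The free-energy counterpart from the same zero is a barrier that comes to 29.8 kcal/mol above the complex of the two partners, in free energy (low modes after Grimme, 1 M) at ωB97M-V/def2-TZVP//B3LYP-D3(BJ)/def2-SVP in the gas phase. How far apart do the two zeros lie? Counted from the complex of the two partners the barrier in electronic energy at B3LYP-D3(BJ)/def2-SVP in the gas phase is 8.6 kcal/mol higher than counted from the separated molecules. The depth of the complex is no sharp number here: in a double-zeta basis close partners borrow each other's basis functions, and that lowers both the complex and the transition state by a few kcal/mol against the separated molecules.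

Where does the step lead? The reaction shows a reaction energy of -2.4 kcal/mol between the minima at the two ends of the path, in electronic energy at B3LYP-D3(BJ)/def2-SVP in the gas phase. The step has a reaction energy of -7.1 kcal/mol between the minima at the two ends of the path, in electronic energy at ωB97M-V/def2-TZVP//B3LYP-D3(BJ)/def2-SVP in the gas phase.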